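The structures as drawn carry a methyl group on a ring nitrogen and an aryl group on the ring carbon: `C[n:3]1[n:1][n:4][c:6](-c2cccc(C(F)(F)F)c2)[n:2]1>>C[N-:3][N+:2]#[C:6]c1cccc(C(F)(F)F)c1.[N:1]#[N:4]`. The step drawn here, read from left to right, is a loss of dinitrogen from a 2,5-disubstituted tetrazole to a nitrile imine. The reactant is one neutral molecule, and its ring has five atoms, four nitrogens and one carbon. The methyl group stands on N3, whose ring neighbours are N1 and N2. The aryl group stands on C6, whose ring neighbours are N2 and N4; it is a phenyl ring with a trifluoromethyl group meta to the bond from C6. N2 lies between the two substituted ring atoms, bonded to both N3 and C6. N1 and N4 are bonded to each other and bear no group. Two ring bonds break in this step: C6-N4 and N3-N1. Each of them joins one member of that unsubstituted pair to a substituted ring atom, and with both gone N1 and N4 leave as one molecule of dinitrogen, in which N1-N4 is drawn as a triple bond. The other product has no tetrazole ring: N3, N2 and C6 form an open chain. In it C6-N2 is drawn as a triple bond, N2 bears a formal positive charge, and N3 bears a formal negative charge and keeps its methyl group. C6 keeps its aryl group, and the aryl ring and its trifluoromethyl group are drawn alike on both sides. Both barriers are electronic energies in the gas phase, counted from the minimum at the reactant end of the path, on geometries from B3LYP-D3(BJ)/def2-SVP. From B3LYP-D3(BJ)/def2-SVP to ωB97M-V/def2-TZVP this step's barrier goes from 44.6 kcal/mol to 52.6 kcal/mol: by +8.0 kcal/mol. The 60 steps of its class computed alike show +7.6 kcal/mol in the median for that change, eight of ten between +7.3 kcal/mol and +8.0 kcal/mol: this step lies at the upper edge of that span. A next step of this class computed alike: its barrier at B3LYP-D3(BJ)/def2-SVP plus the class's median, give or take 0.4 kcal/mol, is what to expect at ωB97M-V/def2-TZVP: it held in eight of ten or more of these steps. On this step itself 44.6 kcal/mol with the median added gives 52.2 kcal/mol, 0.4 kcal/mol from the 52.6 kcal/mol at ωB97M-V/def2-TZVP: within that allowance; without the median added the miss is 8.0 kcal/mol; this step is itself among the 60 steps counted.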